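The single change between the two structures lies in the group carried by the methylene carbon on sulfur: `FC(F)(F)c1cccc(C[S:4][O:8][CH2:3][C:9]#[CH:6])c1` bears a 3-(trifluoromethyl)phenyl group there, and `C[Si](C)(C)CC[S:4][O:8][CH2:3][C:9]#[CH:6]` a (trimethylsilyl)methyl group. In both, S4 is bonded to O8 and to that methylene carbon, O8 to C3, and C3 to the alkyne carbon C9, whose triple bond runs to C6. The reaction of the 3-(trifluoromethyl)phenyl member is `FC(F)(F)c1cccc(C[S:4][O:8][CH2:3][C:9]#[CH:6])c1>>FC(F)(F)c1cccc(C[S@@:4]([CH:6]=[C:9]=[CH2:3])=[O:8])c1`. C6-S4 forms and C3-O8 breaks, and at the transition state S4, O8, C3, C9 and C6 make up a ring of five atoms. The changed group is bonded to no atom of that ring: it stands on the methylene carbon, which itself neither gains nor loses a bond. Does a change at that remove reach the barrier? If it does, does it show at the bond forming on S4, at the bond breaking on O8, or at both?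

For the energies, barriers are counted from the reactant at its lowest located minimum; unless something else is named they are given in electronic energy, in the gas phase, at ωB97M-V/def2-TZVP//B3LYP-D3(BJ)/def2-SVP. Between the two structures, from the 3-(trifluoromethyl)phenyl member to the (trimethylsilyl)methyl member the barrier in electronic energy above the reactant at its lowest located minimum at ωB97M-V/def2-TZVP//B3LYP-D3(BJ)/def2-SVP in the gas phase goes down by 1.3 kcal/mol, from 24.2 kcal/mol to 22.9 kcal/mol. A second pair of barriers belongs beside it: the barrier in electronic energy above the reactant at its lowest located minimum at B3LYP-D3(BJ)/def2-SVP in the gas phase for the 3-(trifluoromethyl)phenyl member, 22.0 kcal/mol, and that for the (trimethylsilyl)methyl member, 22.0 kcal/mol, are about the same.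

Each transition state can now be looked at in turn. The bond orders are of Wiberg's kind, in the IAO basis and the charges are IAO charges, at B3LYP-D3(BJ)/def2-SVP. S4 is the ring atom that the methylene carbon links to the changed group, and C6-S4 is the new bond at that atom. In the optimised structures, C6-S4 at the transition state of the (trimethylsilyl)methyl member, 2.29 Å, is shorter than that bond at the transition state of the 3-(trifluoromethyl)phenyl member, 2.36 Å. What of C3-O8, and of the charges on C6, C3 and O8? The two members are about the same in the C3-O8 distance, the charge on C6, the charge on C3 and the charge on O8, all at the transition state. The charge on S4 remains: the calculation has a charge of 0.64 e on S4 at the transition state of the 3-(trifluoromethyl)phenyl member, and a charge of 0.66 e on S4 at the transition state of the (trimethylsilyl)methyl member. How evenly do the two bonds change within each member? C3-O8 and C6-S4 are about equally far along at the transition state of the 3-(trifluoromethyl)phenyl member, and at the transition state of the (trimethylsilyl)methyl member, C6-S4 and C3-O8 are about equally far along. Along the path, the transition state is central in both members.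

The step ends at a structure such as `[CH2:3]=[C:9]=[CH:6][S@@:4](=[O:8])Cc1cccc(C(F)(F)F)c1`, with C6 bonded to S4 and C3 parted from O8. For the energy of that end point, the reaction energy in electronic energy between the separate, relaxed molecules of the two sides at ωB97M-V/def2-TZVP//B3LYP-D3(BJ)/def2-SVP in the gas phase for the 3-(trifluoromethyl)phenyl member, -4.9 kcal/mol, and that for the (trimethylsilyl)methyl member, -5.3 kcal/mol, are about the same. Does the C6-S4 distance at the transition state go along with the barrier here?

In this pair the lower barrier in electronic energy above the reactant at its lowest located minimum at ωB97M-V/def2-TZVP//B3LYP-D3(BJ)/def2-SVP in the gas phase goes with the shorter C6-S4 distance at the transition state.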